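The question is how high the barriers are on the four ways of adding `C=[N+](C)[N-]C(C)=O` to `C=CC#N`, and what goes with them.

In `CC(=O)[N-:8][N+:5](C)=[CH2:2]` the carbon C2 is a methylene end, joined by a double bond to N5. N5 carries a methyl group and the formal positive charge. Its neighbour N8 carries the formal negative charge and an acetyl group. In `N#C[CH:1]=[CH2:6]` the carbon C1 bears the cyano group, and C6 is the bare methylene end of the double bond. The product in each case is a five-membered ring holding both nitrogens.

The fork lies in which end goes to which carbon. With the substituted carbon at nitrogen, C2-C6 and N8-C1 form: `CC(=O)[N-:8][N+:5](C)=[CH2:2].N#C[CH:1]=[CH2:6]>>CC(=O)[N:8]1[N:5](C)[CH2:2][CH2:6][C@@H:1]1C#N`. With the substituted carbon at carbon, C2-C1 and N8-C6 form: `CC(=O)[N-:8][N+:5](C)=[CH2:2].N#C[CH:1]=[CH2:6]>>CC(=O)[N:8]1[N:5](C)[CH2:2][C@@H:1](C#N)[CH2:6]1`. In both connections C2-N5 drops to a single bond, and C1-C6 drops to a single bond. Each connection can go by an exo or an endo transition state, which gives four paths.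

From the structures the forecaster reasoned that the acetyl group would drain density from N8 into the carbonyl. It therefore mistook C2 for the better donor, which in an azomethine imine is the end nitrogen, N8, and it reasoned that the cyano group would make C6 the better acceptor. The forecaster expected that C2-C6 would be the strongest bonding interaction of the transition state. From its mistaken choice of donor it reasoned that the two paths with the substituted carbon at nitrogen would have the lower barriers, and that bonding C2 to C1 would be electronically mismatched. Within that pair the forecaster expected that an endo cyano group would meet repulsion from the acyl carbonyl, and that exo would be lowest with endo next. For the other pair the forecaster thought that an endo cyano group would gain overlap with the dipole, and that endo would edge out exo.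

The level is ωB97M-V/def2-TZVP//B3LYP-D3(BJ)/def2-SVP in the gas phase and the energies are given in electronic energy, unless something else is named; a barrier is counted from the separated molecules. On the four barriers, the blind forecast that the barriers would rise in the order the exo substituted carbon at nitrogen path, the endo substituted carbon at nitrogen path, the endo substituted carbon at carbon path and the exo substituted carbon at carbon path does not hold: in rising order of the barrier in electronic energy above the separated molecules at ωB97M-V/def2-TZVP//B3LYP-D3(BJ)/def2-SVP in the gas phase: the endo substituted carbon at carbon path, 5.9 kcal/mol; the exo substituted carbon at carbon path, 7.1 kcal/mol; the endo substituted carbon at nitrogen path, 8.3 kcal/mol, and the exo substituted carbon at nitrogen path, 9.3 kcal/mol, about the same.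

The two paths that form C2-C1 and N8-C6 are the endo and the exo form of one connection. On this pair, the endo substituted carbon at carbon path is favoured over the exo substituted carbon at carbon path, of the paths computed, and the barrier in electronic energy above the separated molecules at ωB97M-V/def2-TZVP//B3LYP-D3(BJ)/def2-SVP in the gas phase of the exo substituted carbon at carbon path lies 1.2 kcal/mol above that of the endo substituted carbon at carbon path. Between the two endo paths, the barrier in electronic energy above the separated molecules at ωB97M-V/def2-TZVP//B3LYP-D3(BJ)/def2-SVP in the gas phase of the endo substituted carbon at nitrogen path lies 2.4 kcal/mol above that of the endo substituted carbon at carbon path. The whole series has a range of 3.4 kcal/mol between the lowest and the highest value of the barrier in electronic energy above the separated molecules at ωB97M-V/def2-TZVP//B3LYP-D3(BJ)/def2-SVP in the gas phase in the series.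

How far have the forming bonds come at the saddle points? The bond orders are of Wiberg's kind, in the IAO basis, at B3LYP-D3(BJ)/def2-SVP. On position along the path, the transition state is early in all four paths. Where C2 meets C6, C2-C6 stands at 35% of its change in bond order at the transition state of the exo substituted carbon at nitrogen path, and N8-C1 stands at 20% of its change in bond order. On its endo counterpart, C2-C6 stands at 37% of its change in bond order at the transition state of the endo substituted carbon at nitrogen path, and N8-C1 stands at 20% of its change in bond order. Where C2 meets C1, C2-C1 stands at 26% of its change in bond order at the transition state of the endo substituted carbon at carbon path, and N8-C6 stands at 36% of its change in bond order. On the exo counterpart, C2-C1 stands at 26% of its change in bond order at the transition state of the exo substituted carbon at carbon path, and N8-C6 stands at 36% of its change in bond order. For the balance between the forming bonds, the four paths stand as follows: in rising order of the synchronicity at the transition state: the endo substituted carbon at nitrogen path, 0.72, and the exo substituted carbon at nitrogen path, 0.72, about the same; the endo substituted carbon at carbon path, 0.83, and the exo substituted carbon at carbon path, 0.84, about the same.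

Now the products of the two connections: in rising order of the reaction energy in electronic energy between the separate, relaxed molecules of the two sides at ωB97M-V/def2-TZVP//B3LYP-D3(BJ)/def2-SVP in the gas phase: the endo substituted carbon at carbon path, -48.4 kcal/mol, and the exo substituted carbon at carbon path, -48.4 kcal/mol, about the same; the endo substituted carbon at nitrogen path, -45.0 kcal/mol, and the exo substituted carbon at nitrogen path, -45.0 kcal/mol, about the same.

Does the reaction energy go along with the barrier here?

Among the four paths, in every pair that differs in both, the lower barrier in electronic energy above the separated molecules at ωB97M-V/def2-TZVP//B3LYP-D3(BJ)/def2-SVP in the gas phase goes with the lower reaction energy between the separate, relaxed molecules of the two sides; in one further pair the barrier differs though the reaction energy does not.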